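I start from what is bound to what: `CC(C)[C:1](=O)[O:7]/[C:2](C)=[CH:9]\[C:3](C)=[N:5]\C>>CC(C)[C:1](=O)[N:5](C)/[C:3](C)=[CH:9]\[C:2](C)=[O:7]`. On the left, C1 carries an isopropyl group and a carbonyl oxygen. O7 links C1 to C2. C9 joins C2 to C3, and C3 is doubly bound to N5, which bears a methyl group. On the right, C1 sits on N5, and O7 is a carbonyl oxygen on C2.

So I write down the main change. N5-C1 forms and O7-C1 breaks.

The step drawn here, read from left to right, is a 1,5-shift of an acyl group from oxygen to nitrogen.

How high is the climb? The forecaster pictured one motion in which N5 attacks C1 while O7 departs. It reasoned that the conjugated backbone should ease the loss of the carbon-oxygen bond. The forecaster thought C1 would have to pyramidalize with no proton shuttle or solvent to assist. It expected that cost to weigh more than the help from the backbone. The forecaster reasoned that an amide and a ketone should be worth more than an enol ester and an imine. It concluded that the reaction should run clearly downhill.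

Now I fix the terms. The level is ωB97M-V/def2-TZVP//B3LYP-D3(BJ)/def2-SVP in the gas phase and the energies are given in electronic energy, unless something else is named; a barrier is counted from the reactant at its lowest located minimum.

The calculation gives a barrier in electronic energy above the reactant at its lowest located minimum at ωB97M-V/def2-TZVP//B3LYP-D3(BJ)/def2-SVP in the gas phase that comes to 8.0 kcal/mol. On the height of the climb, the blind forecast of 27.0 kcal/mol for the barrier in electronic energy above the reactant at its lowest located minimum at ωB97M-V/def2-TZVP//B3LYP-D3(BJ)/def2-SVP in the gas phase came out 19.0 kcal/mol too high.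

I go through the kinds of energy in turn. With zero-point energy I write down a barrier in electronic energy with zero-point energy above the reactant at its lowest located minimum at ωB97M-V/def2-TZVP//B3LYP-D3(BJ)/def2-SVP in the gas phase that comes to 7.9 kcal/mol. Enthalpy comes next, with a barrier in enthalpy above the reactant at its lowest located minimum at ωB97M-V/def2-TZVP//B3LYP-D3(BJ)/def2-SVP in the gas phase that comes to 7.2 kcal/mol. Free energy brings a barrier in free energy (harmonic, 1 atm) above the reactant at its lowest located minimum at ωB97M-V/def2-TZVP//B3LYP-D3(BJ)/def2-SVP in the gas phase that comes to 9.6 kcal/mol.

The treatment of low modes after Grimme gives each vibration an entropy between that of a harmonic oscillator and that of a free rotor, closer to the rotor the softer the vibration, while zero-point energy and enthalpy stay harmonic. With it I note a barrier in free energy (low modes after Grimme, 1 atm) above the reactant at its lowest located minimum at ωB97M-V/def2-TZVP//B3LYP-D3(BJ)/def2-SVP in the gas phase that comes to 8.9 kcal/mol.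

The standard state is my last change of kind. The harmonic treatment then gives a barrier in free energy (harmonic, 1 M) above the reactant at its lowest located minimum at ωB97M-V/def2-TZVP//B3LYP-D3(BJ)/def2-SVP in the gas phase that comes to 9.6 kcal/mol.

Now I keep the geometries and change the level. With the saddle point and the minima on both sides kept as optimised at B3LYP-D3(BJ)/def2-SVP, the barrier in electronic energy above the reactant at its lowest located minimum in the gas phase comes to 6.0 kcal/mol at B3LYP-D3(BJ)/def2-SVP, 8.2 kcal/mol at B3LYP/6-31G(d), 8.7 kcal/mol at M06-2X/def2-TZVP, 8.2 kcal/mol at ωB97X-D/def2-TZVP and 8.0 kcal/mol at ωB97M-V/def2-TZVP.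

The continuum solvent comes last. Going from the gas phase to a conductor-like polarizable continuum model of acetonitrile at B3LYP-D3(BJ)/def2-SVP, in electronic energy, lowers the barrier, counted from the reactant at its lowest located minimum, by 2.2 kcal/mol.

Where does the step lead? The path ends at a reaction energy of -9.9 kcal/mol in electronic energy between the minima at the two ends of the path at ωB97M-V/def2-TZVP//B3LYP-D3(BJ)/def2-SVP in the gas phase. The blind forecast of -18.0 kcal/mol for the reaction energy in electronic energy between the separate, relaxed molecules of the two sides at ωB97M-V/def2-TZVP//B3LYP-D3(BJ)/def2-SVP in the gas phase came out 8.8 kcal/mol too low.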